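A: In `C1COC([N+:10](=[CH2:1])[CH-:8]/[CH:3]=[CH:7]\[CH3:2])O1>>C1COC([N:10]([CH3:1])/[CH:8]=[CH:3]\[CH:7]=[CH2:2])O1` the bond H2-C1 has to form and the bond H2-C2 has to break.

B: Is that all the drawing changes? Read along the chain for me.

A: The chain runs from C2 through C7, C3, C8 and N10 to C1, six atoms, with H2 on one end and its new partner on the other. N10-C1 drops to a single bond. C7-C3 drops to a single bond. C2-C7 rises to a double bond, and C3-C8 rises to a double bond.

B: And the charges as drawn?

A: The reactant carries a formal plus on N10 and a formal minus on C8; the product carries neither. The five-membered ring with its two oxygens hangs on N10 on both sides, with every bond in it drawn alike. C2 starts as a methyl carbon, and C1 ends as one.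

B: What do we call the step?

A: As drawn, from left to right, this step is a [1,6] shift of hydrogen from a methyl group, cis to the dipole on the far carbon of the vinyl group, to the methylene end of a vinyl azomethine ylide, giving an N-methyl-1-aminodiene.

B: Then the open questions. How high is the saddle point above the reactant? Does that figure stay put when the same geometries go to other levels? Does it move when a continuum solvent surrounds the molecule? And where does the step end up in energy?

A: One convention before any number. What follows is electronic energy at ωB97M-V/def2-TZVP on geometries from B3LYP-D3(BJ)/def2-SVP in the gas phase, with each barrier counted from the reactant at its lowest located minimum, wherever nothing else is named. The passage of H2 from C2 to C1 meets a 6.7 kcal/mol barrier in electronic energy above the reactant at its lowest located minimum at ωB97M-V/def2-TZVP//B3LYP-D3(BJ)/def2-SVP in the gas phase.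

B: Keep the structures and change the level. What comes out?

A: Keeping the structures of the saddle point and of the minima on both sides as B3LYP-D3(BJ)/def2-SVP gave them, the barrier in electronic energy above the reactant at its lowest located minimum in the gas phase is 4.9 kcal/mol at B3LYP-D3(BJ)/def2-SVP, 7.5 kcal/mol at M06-2X/def2-TZVP, 5.0 kcal/mol at PBE0-D3(BJ)/def2-TZVP, 4.5 kcal/mol at ωB97X-D/def2-SVP and 6.7 kcal/mol at ωB97M-V/def2-TZVP.

B: Take the level that made the geometries as the reference. What does each of the others do?

A: From B3LYP-D3(BJ)/def2-SVP to M06-2X/def2-TZVP//B3LYP-D3(BJ)/def2-SVP the barrier, counted from the reactant at its lowest located minimum, rises by 2.6 kcal/mol; both barriers are in electronic energy in the gas phase. Next, from B3LYP-D3(BJ)/def2-SVP to PBE0-D3(BJ)/def2-TZVP//B3LYP-D3(BJ)/def2-SVP the barrier, counted from the reactant at its lowest located minimum, moves by 0.1 kcal/mol: the two values count as about the same; both barriers are in electronic energy in the gas phase. Then, from B3LYP-D3(BJ)/def2-SVP to ωB97X-D/def2-SVP//B3LYP-D3(BJ)/def2-SVP the barrier, counted from the reactant at its lowest located minimum, moves by 0.4 kcal/mol: the two values count as about the same; both barriers are in electronic energy in the gas phase.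

B: Now the surroundings, again at the level of the geometries, with one solvent under two continuum models.

A: At B3LYP-D3(BJ)/def2-SVP, in electronic energy, a conductor-like polarizable continuum model of acetonitrile in place of the gas phase moves the barrier, counted from the reactant at its lowest located minimum, by 0.3 kcal/mol: the two values count as about the same. At B3LYP-D3(BJ)/def2-SVP, in electronic energy, the SMD (solvation model based on density) continuum model of acetonitrile in place of the gas phase moves the barrier, counted from the reactant at its lowest located minimum, by 0.4 kcal/mol: the two values count as about the same.

B: The other solvent, under the same two models?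

A: At B3LYP-D3(BJ)/def2-SVP, in electronic energy, a conductor-like polarizable continuum model of toluene in place of the gas phase moves the barrier, counted from the reactant at its lowest located minimum, by 0.2 kcal/mol: the two values count as about the same. At B3LYP-D3(BJ)/def2-SVP, in electronic energy, the SMD (solvation model based on density) continuum model of toluene in place of the gas phase moves the barrier, counted from the reactant at its lowest located minimum, by 0.3 kcal/mol: the two values count as about the same.

B: Where does the step lead?

A: The step shows a -25.3 kcal/mol reaction energy in electronic energy between the minima at the two ends of the path at B3LYP-D3(BJ)/def2-SVP in the gas phase. The step also shows a -29.6 kcal/mol reaction energy in electronic energy between the minima at the two ends of the path at ωB97M-V/def2-TZVP//B3LYP-D3(BJ)/def2-SVP in the gas phase.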